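Student: When these two molecules join into the ring, where on the path is the top, and do the new bonds close one by one?

Start with what the drawings tell us. The one partner, `CC(=O)[C:5]#[N+:6][O-:9]`, is a linear chain of three reacting atoms: C5, N6 and O9. C5 carries an acetyl group, N6 is drawn with a positive formal charge and O9 with a negative one. The other partner, `CC(=O)N[CH:2]=[CH2:1]`, has a carbon-carbon double bond. C1 is its unsubstituted methylene end, and C2 carries the nitrogen of an acetamide group. The product is `CC(=O)N[C@@H:2]1[O:9][N:6]=[C:5](C(C)=O)[CH2:1]1`, a ring of five atoms in which C2 sits between the ring oxygen and the methylene carbon and still bears the acetamide nitrogen, while the acetyl group remains on C5.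

Now list the bonds. C5-C1 forms and O9-C2 forms. C5-N6 drops to a double bond, and C1-C2 drops to a single bond. The five reacting atoms make up the ring at the transition state.

That leaves these questions. How high is the top of the path? Where in the stretch of bond changes does it lie? Which of the two new bonds changes before the other? And where do the atoms stand near the two ends of that stretch?

Two conventions come ahead of any number. On wording, by bond order is meant the Wiberg bond order in the IAO basis. On energies, barriers are counted from the complex of the two partners; unless something else is named they are given in electronic energy, in the gas phase, at B3LYP-D3(BJ)/def2-SVP.

Begin at the reactant end and look at the two gaps that have to close, the one between C5 and the methylene carbon and the one between O9 and the carbon bearing the amide nitrogen. In the calculation, at 3% of the stretch of the path in which the bonds change the electronic energy at B3LYP-D3(BJ)/def2-SVP in the gas phase is 9.9 kcal/mol above the complex of the two partners, with C5-C1 at 2.55 Å (bond order 0.07), O9-C2 at 2.73 Å (0.04).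

The next thing to ask about is the top itself. The computed path passes over a 14.7 kcal/mol barrier in electronic energy above the complex of the two partners at B3LYP-D3(BJ)/def2-SVP in the gas phase. A single-point energy on the same geometries gives an 18.0 kcal/mol barrier in electronic energy above the complex of the two partners at ωB97M-V/def2-TZVP//B3LYP-D3(BJ)/def2-SVP in the gas phase. As to its place, the transition state comes at 27% of the stretch of the path in which the bonds change.

Then comes your question about the sequence of the two ring-closing bonds. Followed from one end to the other, along the path C5-C1 changes before O9-C2. To put markers on that, C5-C1 is half changed at 37% of the stretch of the path in which the bonds change, and O9-C2 is half changed at 65% of that stretch.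

Finally, go to the product end and look at the same two contacts again, now as ring bonds of the heterocycle. Here, at 96% of the stretch of the path in which the bonds change the electronic energy at B3LYP-D3(BJ)/def2-SVP in the gas phase is 24.6 kcal/mol below the complex of the two partners, with C5-C1 at 1.52 Å (bond order 0.98), O9-C2 at 1.64 Å (0.77).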